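Start with the groups on and next to the reacting atoms, and read them off the reaction as drawn: `O=[N+]([O-])c1cccc([C:5]([CH:8]=[C:6]=[O:10])=[O:1])c1.C[C:4]#[C:7]C>>C[c:4]1[o:1][c:5](-c2cccc([N+](=O)[O-])c2)[cH:8][c:6](=[O:10])[c:7]1C`.

As drawn, from left to right, this step is a [4+2] cycloaddition of an alpha-oxoketene with an alkyne to a 4H-pyran-4-one.

What do you see on the first molecule, `[O:10]=[C:6]=[CH:8][C:5](=[O:1])c1cccc([N+](=O)[O-])c1`? C5 is a ketone carbon: it has a double bond to O1, a single bond to C8, and a phenyl ring that carries a nitro group meta to C5. C8 bears one hydrogen and has a double bond to C6. C6 is the ketene carbon, with a second double bond to O10 and no hydrogen. Read along O1, C5, C8 and C6 and you meet double, single, double: a four-atom stretch with O1 and C6 at its ends.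

And the second molecule? `C[C:4]#[C:7]C` is a symmetrical alkyne. C4 and C7 are joined by a triple bond, and each bears one methyl group and nothing further.

Which atoms meet? The labels tell you: O1-C4 forms at one end of the stretch and C6-C7 forms at the other. Those are the two new bonds of this step, and no bond breaks. Inside the stretch, O1-C5 drops to a single bond, C8-C6 drops to a single bond, and C5-C8 rises to a double bond. In the alkyne, the triple bond C4-C7 becomes a double bond.

What is new in the product, `C[c:4]1[o:1][c:5](-c2cccc([N+](=O)[O-])c2)[cH:8][c:6](=[O:10])[c:7]1C`? A six-membered ring of O1, C5, C8, C6, C7 and C4, in which C4 now bears O1 beside its methyl group, and C7 now bears C6 beside its methyl group.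

Electronic energies in the gas phase, barriers from the separated molecules; both levels on geometries from B3LYP-D3(BJ)/def2-SVP.

At B3LYP-D3(BJ)/def2-SVP this step's barrier is 12.7 kcal/mol, at B3LYP-D3(BJ)/def2-TZVP 16.1 kcal/mol: a move by +3.4 kcal/mol.

Its class, 127 steps computed alike, has a median of +3.4 kcal/mol for that change, with eight of ten from +2.9 kcal/mol to +4.1 kcal/mol: this step lies inside that span.

Add the class's median to a barrier at B3LYP-D3(BJ)/def2-SVP: in eight of ten or more of these steps the sum lay within 0.7 kcal/mol of the barrier at B3LYP-D3(BJ)/def2-TZVP; on a next step of the class allow for as much.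

For this step the sum is 16.1 kcal/mol and the barrier at B3LYP-D3(BJ)/def2-TZVP 16.1 kcal/mol: 0.0 kcal/mol apart, within the allowance; taken as it is, the barrier at B3LYP-D3(BJ)/def2-SVP misses that at B3LYP-D3(BJ)/def2-TZVP by 3.4 kcal/mol; this step is itself among the 127 steps counted.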